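Bonds to make and bonds to give up, read from `C[CH:5]=[C:4]=O.C[CH:7]=[C:6]=O>>C[C@H:5]1[C:4](=O)[C@H:7](C)[C:6]1=O`: C5-C6 forms and C4-C7 forms, while C5-C4 drops to a single bond and C7-C6 drops to a single bond. The step drawn here, read from left to right, is a [2+2] cycloaddition of two ketenes to a cyclobutane-1,3-dione.

Both partners are the same compound, a ketene carrying one methyl group, and the labels serve to keep the two molecules apart. In `C[CH:5]=[C:4]=O` the chain runs from the methyl carbon to C5, on to C4, and out to the oxygen. C5 bears the methyl group and one hydrogen, and it is double-bonded to C4. C4 bears no hydrogen and no methyl group: its two double bonds, one to C5 and one to oxygen, are all it has. In `C[CH:7]=[C:6]=O` the same arrangement comes with other labels: C7 bears the methyl group and one hydrogen, and C6 stands between C7 and the oxygen.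

Now look at how the atoms pair up. C5-C6 is a new bond between the methyl-bearing carbon of one molecule and the oxygen-bearing carbon of the other. C4-C7 is a new bond of the same sort, running the other way. No bond breaks outright, and the carbon-oxygen double bonds at C4 and C6 are drawn on both sides of the arrow.

What is new in `C[C@H:5]1[C:4](=O)[C@H:7](C)[C:6]1=O` is a ring of four carbons, with C5, C4, C7 and C6 in that sequence around it. C4 and C6 stand opposite each other, each a ring ketone carbon. C5 and C7 stand opposite each other, each bearing its methyl group and its hydrogen, and the drawing gives both a set configuration.

The geometries come from B3LYP-D3(BJ)/def2-SVP; the barriers, electronic energies in the gas phase, count from the separated molecules. This step's barrier reads 19.0 kcal/mol at M06-2X/def2-TZVP and 18.2 kcal/mol at ωB97M-V/def2-TZVP, a move by -0.8 kcal/mol. Of its class 99 steps are computed alike: for them that move has a median of -0.4 kcal/mol, and eight of ten lie between -1.3 kcal/mol and +0.2 kcal/mol: this step lies inside that span. The class's median move, -0.4 kcal/mol, is small: what counts on a next step of this class computed alike is the allowance: the barrier at M06-2X/def2-TZVP with the median added came within 0.9 kcal/mol of the barrier at ωB97M-V/def2-TZVP in eight of ten or more of these steps. Held against this step: the sum, 18.6 kcal/mol, lies 0.4 kcal/mol from the barrier at ωB97M-V/def2-TZVP, 18.2 kcal/mol: inside the allowance.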